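`C[Si](C)(C)C[C:10]1=[CH:7][C@H:8]2[N:3]=[N:9][C@:11]1(C)[N:6]=[N:2]2>>C[Si](C)(C)C[c:10]1[c:11](C)[n:9][n:3][cH:8][cH:7]1.[N:2]#[N:6]`

`C[C@@:11]12C(C3CC3)=[CH:7][C@@H:8]([N:3]=[N:9]1)[N:2]=[N:6]2>>C[c:11]1c(C2CC2)[cH:7][cH:8][n:3][n:9]1.[N:2]#[N:6]`

As drawn, from left to right, either reaction is a retro-Diels-Alder loss of dinitrogen from the bicyclic adduct of an azine and an alkyne.

The (trimethylsilyl)methyl member and the cyclopropyl member share one frame: two bridgehead carbons, C8 and C11, joined by three bridges. One bridge runs through C7 and C10, which share a carbon-carbon double bond. The second runs from C8 through N3 and N9 to C11, and the third from C8 through N2 and N6 to C11; each of these two has a nitrogen-nitrogen double bond. C11 carries a methyl group, and C7 and C8 each carry a hydrogen. In both reactions C11-N6 and N2-C8 break, and no new bond forms between atoms that were apart. N2 and N6 leave as dinitrogen. The other product is a pyridazine, a six-membered ring with two neighbouring nitrogens, built from the atoms of the remaining two bridges and the bridgeheads. The one group that is changed stands on C10: it is the (trimethylsilyl)methyl group in the (trimethylsilyl)methyl member and the cyclopropyl group in the cyclopropyl member. C10 belongs to neither breaking bond. It is bonded directly to C11, so the group sits next to a reacting atom, not on one.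

Electronic energy and the gas phase apply to every barrier here; for either member a barrier is the height above the reactant at its lowest located minimum; no lower barrier is named where the two lie within 1.0 kcal/mol; both levels use one set of geometries, optimised at B3LYP-D3(BJ)/def2-SVP.

The (trimethylsilyl)methyl member's barrier stands at 2.6 kcal/mol and the cyclopropyl member's at 1.0 kcal/mol at B3LYP/def2-SVP: the two lie 1.6 kcal/mol apart, and the cyclopropyl member has the lower barrier.

For the (trimethylsilyl)methyl member the barrier at B3LYP-D3(BJ)/def2-SVP is 2.7 kcal/mol, for the cyclopropyl member it is 1.1 kcal/mol; the gap is 1.6 kcal/mol, and the lower barrier is the cyclopropyl member's.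

From B3LYP/def2-SVP to B3LYP-D3(BJ)/def2-SVP the (trimethylsilyl)methyl member's barrier moves by +0.1 kcal/mol and the cyclopropyl member's by +0.1 kcal/mol; the gap, the cyclopropyl member's barrier less the (trimethylsilyl)methyl member's, stays at -1.6 kcal/mol: unchanged to the tenth.

Over 53 counted pairs, made of 42 reactions of this class, a barrier's move has a median size of 0.1 kcal/mol, a gap's move one of 0.1 kcal/mol, and eight of ten gaps move by no more than 0.1 kcal/mol; 13 of the pairs have a gap that is called at B3LYP/def2-SVP: at B3LYP-D3(BJ)/def2-SVP the order is kept in 8 of these, turned round in none and too close to call in 5; this pair is one of those counted.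

Turning to a further pair of the class, the estimate of the gap at B3LYP-D3(BJ)/def2-SVP is the gap at B3LYP/def2-SVP, to within 0.1 kcal/mol in eight cases of ten; a single barrier moves no further here than a gap: 0.1 kcal/mol in the median against 0.1 kcal/mol; none of these numbers says how accurate either level is.

Here the gap moves by 0.0 kcal/mol, which is within the allowance of 0.1 kcal/mol; the order of the two holds, with the cyclopropyl member the lower at B3LYP/def2-SVP as at B3LYP-D3(BJ)/def2-SVP.

How often such an estimate holds was counted on some computed cases of the class; for further cases it may hold less often.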